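Two bonds have to be made in `C[C:7](=[CH2:9])/[CH:6]=[CH:4]/Cl.N#C[C:5]#[CH:2]>>C[C:7]1=[CH:6][C@H:4](Cl)[C:5](C#N)=[CH:2][CH2:9]1`: C9-C2 and C4-C5, and no bonded pair of atoms comes apart. The step drawn here, read from left to right, is a Diels-Alder reaction with an alkyne as the dienophile. On the left stands an open-chain chlorodiene, `[CH2:9]=[C:7](C)/[CH:6]=[CH:4]/Cl`, whose four-carbon chain runs C9, C7, C6, C4, with double bonds at C9-C7 and C6-C4. C9 is a terminal methylene, C7 carries a methyl group, C6 carries one hydrogen, and C4 carries one hydrogen and the chlorine, which is drawn trans to C7 across C6-C4. Beside it stands the nitrile `[CH:2]#[C:5]C#N`, with a triple bond at C2-C5, one hydrogen on C2 and the cyano group on C5. On the right stands `C[C:7]1=[CH:6][C@H:4](Cl)[C:5](C#N)=[CH:2][CH2:9]1`, a six-membered carbocycle with the ring atoms C7, C6, C4, C5, C2 and C9. C9-C7 drops to a single bond, and C6-C4 drops to a single bond. C7-C6 rises to a double bond. C2-C5 is drawn as a double bond on the product side, where the alkyne has a triple bond. C4 is a stereocentre in the product, drawn with one defined configuration. Each reaction energy is taken between the separate, relaxed molecules of the two sides; the energies are electronic, in the gas phase; the geometries come from B3LYP-D3(BJ)/def2-SVP and stay the same at both levels. From M06-2X/def2-TZVP to ωB97M-V/def2-TZVP this step's reaction energy goes from -64.2 kcal/mol to -67.7 kcal/mol; that is a shift of -3.5 kcal/mol. For this class (121 counted steps), the shift has a median of -4.1 kcal/mol, eight of ten from -5.1 kcal/mol to -3.3 kcal/mol; this step is among those counted and lies inside that span. With a further step of this class in hand, take 4.1 kcal/mol off its reaction energy at M06-2X/def2-TZVP to estimate the one at ωB97M-V/def2-TZVP, give or take 1.0 kcal/mol, that span's farthest reach from its median; what the margin covers is the shift's spread among the counted steps, not the error of either level. For this step the rule yields -64.2 kcal/mol less 4.1 kcal/mol, that is -68.3 kcal/mol; the value computed at ωB97M-V/def2-TZVP is -67.7 kcal/mol; the two values lie 0.6 kcal/mol apart, inside the margin.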